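`N#C[C:10]#[N+:6][CH-:5][C:4]1=[C:9]([CH3:8])CCC1`

Make H8-C10, break H8-C8, in `N#C[C:10]#[N+:6][CH-:5][C:4]1=[C:9]([CH3:8])CCC1>>N#C/[CH:10]=[N:6]/[CH:5]=[C:4]1/CCC[C:9]1=[CH2:8]`.

As drawn, from left to right, this step is a [1,6] shift of hydrogen from a methyl group, cis to the dipole on the far carbon of the vinyl group, to the nitrile carbon of a C-vinyl nitrile ylide, giving a 2-azatriene.

Left side: a nitrile ylide carried on a five-membered carbon ring. Three methylene groups complete the ring, and its remaining atoms, C4 and C9, share a double bond. C9 carries the methyl carbon C8, and H8 is one of the three hydrogens on C8. C4 carries C5, a carbon with one hydrogen and the formal negative charge. C5 is bonded to N6, which holds the formal positive charge and a triple bond to C10. C10 has no hydrogen on this side, and its other neighbour is a cyano group.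

Right side: a neutral product with no formal charges. The former H8 is bonded to C10, which also has the cyano group and a double bond to N6. C8 is a terminal methylene carbon with two hydrogens. C9-C4 drops to a single bond, and the ring has no double bond inside it. C8-C9 rises to a double bond outside the ring, on C9. C4-C5 rises to a double bond outside the ring as well, on the neighbouring ring carbon.

The comparison is of electronic energies in the gas phase; a reaction energy is the difference between the reactant and the product, each at its lowest located minimum; the geometries come from B3LYP-D3(BJ)/def2-SVP and stay the same at both levels. This step's reaction energy is -17.8 kcal/mol at B3LYP-D3(BJ)/def2-SVP and -21.4 kcal/mol at ωB97M-V/def2-TZVP; that is a shift of -3.6 kcal/mol. Over 166 counted steps of this class, the shift has its median at -4.0 kcal/mol; -5.5 kcal/mol to -2.6 kcal/mol holds eight of ten; this step, one of those counted, lies inside that span. For a further step of this class, the reaction energy at ωB97M-V/def2-TZVP is estimated as the one at B3LYP-D3(BJ)/def2-SVP less 4.0 kcal/mol, usually to within 1.5 kcal/mol (how far that span reaches from its median); that margin is on the change of level alone. On this step: -17.8 kcal/mol less 4.0 kcal/mol gives -21.8 kcal/mol, against -21.4 kcal/mol at ωB97M-V/def2-TZVP; the two values lie 0.4 kcal/mol apart, inside the margin; without the median shift the two values lie 3.6 kcal/mol apart.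

How often such an estimate holds was counted on some computed cases of the class; for further cases it may hold less often.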